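`CC(=O)/[CH:5]=[N+:7](/C)[CH2-:8].O=[N+]([O-])[CH:1]=[CH2:6]>>CC(=O)[C@H:5]1[N:7](C)[CH2:8][CH2:6][C@@H:1]1[N+](=O)[O-]`

`C/[N+:7]([CH2-:8])=[CH:5]/[C:4](C)=O.C[CH:1]=[CH2:6]>>C[N:7]1[CH2:8][CH2:6][C@H:1](C)[C@H:5]1[C:4](C)=O`

The two reactions shown share their class: either one, taken from left to right as drawn, is a 1,3-dipolar cycloaddition of an azomethine ylide to an alkene.

Both reactions start from one and the same ylide, `[CH2-:8]/[N+:7](C)=[CH:5]\[C:4](C)=O`: C5 bears an acetyl group and is double-bonded to N7, N7 bears a methyl group and the positive formal charge, and the methylene end C8 bears the negative formal charge. The partner alkene is what changes. In the nitro member it is nitroethene, `[CH2:6]=[CH:1][N+](=O)[O-]`; in the methyl member it is propene, `[CH2:6]=[CH:1]C`. Each alkene has the double bond C1-C6, with C6 as its methylene end. The right-hand side of each reaction is one molecule, built on a five-membered ring of N7, C8, C6, C1 and C5. That side has two new bonds: C5-C1 forms between the acetyl-bearing carbon of the ylide and the substituted alkene carbon, and C8-C6 forms between the two methylene ends. C1-C6 drops to a single bond, the double bond at N7 is gone, and N7 and C8 carry no formal charge. The one group that is changed stands on C1: a nitro group in the nitro member, a methyl group in the methyl member. On both sides of each reaction it sits directly on this atom, whose bonds change, and on the right-hand side C1 is a ring atom.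

Lower means more negative or less positive, and a lower member is named only where the two differ by more than 1.0 kcal/mol; either member's reaction energy is a difference between the separate, relaxed molecules of the two sides: right-hand side less left-hand side; structures are not part of the comparison: reactants and products are those optimised at B3LYP-D3(BJ)/def2-SVP for both levels; only the level changes; the reaction energies stay electronic and in the gas phase.

At M06-2X/def2-TZVP, -56.2 kcal/mol is computed as the reaction energy of the nitro member, -53.5 kcal/mol as that of the methyl member; the difference comes to 2.7 kcal/mol, and the lower value belongs to the nitro member.

At ωB97M-V/def2-TZVP the nitro member shows a reaction energy of -60.0 kcal/mol, the methyl member one of -57.3 kcal/mol, so that the nitro member lies 2.7 kcal/mol lower.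

The difference, the methyl member's reaction energy less the nitro member's, is itself a reaction energy: that of a formal exchange, the methyl member's reaction run forwards and the nitro member's run backwards.

As the level changes, the nitro member's reaction energy shifts by -3.8 kcal/mol, the methyl member's by -3.8 kcal/mol: the difference stays at +2.7 kcal/mol, the same to the tenth.

For this class the count runs over 603 pairs, which draw on 487 reactions: by size, reaction energies shift by 4.4 kcal/mol in the median and differences change by 0.3 kcal/mol; eight in ten differences change by no more than 0.7 kcal/mol; of 473 pairs with a lower member at M06-2X/def2-TZVP, that member is still the lower at ωB97M-V/def2-TZVP in 445, the other one in none, and the call is too close in 28; this pair was itself counted for the class.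

Looking ahead to the next pair of this class, the difference at M06-2X/def2-TZVP is kept as the estimate at ωB97M-V/def2-TZVP, with 0.7 kcal/mol either way covering eight cases out of ten; of the 473 ranked pairs the ranking survives in 445; for a single reaction energy the median shift is 4.4 kcal/mol: at least twice a difference's 0.3 kcal/mol; the 0.7 kcal/mol reflects how the differences scatter, not how accurate either level is.

The rule holds exactly here: the difference is the same to the tenth at both settings; at M06-2X/def2-TZVP as at ωB97M-V/def2-TZVP, the lower reaction energy belongs to the nitro member.

How often such an estimate holds was counted on some computed cases of the class; for further cases it may hold less often.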